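`Cl[C:9]([CH:2]=[CH2:1])=[CH2:5].CN(C)C(=O)[CH:3]=[CH2:4]`

What does exchanging the dimethylcarbamoyl group on C3 for a methoxycarbonyl group do to the barrier and the transition state of the cycloaddition `Cl[C:9]([CH:2]=[CH2:1])=[CH2:5].CN(C)C(=O)[CH:3]=[CH2:4]>>CN(C)C(=O)[C@H:3]1[CH2:1][CH:2]=[C:9](Cl)[CH2:5][CH2:4]1`?

In both members the diene `[CH2:1]=[CH:2][C:9](=[CH2:5])Cl` carries chlorine on C9, which is bonded to the methylene end C5 and to C2. The other end of the diene is the methylene C1. The alkene partner is `[CH2:4]=[CH:3]C(=O)N(C)C` in one member and `[CH2:4]=[CH:3]C(=O)OC` in the other. Each has a methylene end C4 and a carbon C3 that bears the varied group. C1-C3 forms and C5-C4 forms, and a ring of six atoms closes. C2-C9 rises to a double bond, while C1-C2, C9-C5 and C3-C4 drop to single bonds. The varied group therefore sits directly on an atom that gains a bond. Its carbonyl carbon is the same in both members, and the difference lies one atom further off: a dimethylamino nitrogen or a methoxy oxygen.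

The forecaster reasoned that the carbonyl group would pull electron density out of C3-C4 and lower the empty orbital of the alkene. It reasoned that the methoxy oxygen would be a weak donor into the carbonyl, so the ester group should do this well. The forecaster expected the nitrogen lone pair to donate strongly into the carbonyl and partly neutralize that pull. The forecaster thought the dimethylamino group would add a small conformational price. The forecaster concluded that the methoxycarbonyl member would have the lower barrier, and that the gap between the members would be clear.

What follows is electronic energy at ωB97M-V/def2-TZVP on geometries from B3LYP-D3(BJ)/def2-SVP in the gas phase wherever nothing else is named, with each barrier counted from the separated molecules. On the direction of the effect, the blind forecast that the methoxycarbonyl member would have the lower barrier does not hold: the barrier in electronic energy above the separated molecules at ωB97M-V/def2-TZVP//B3LYP-D3(BJ)/def2-SVP in the gas phase for the methoxycarbonyl member, 16.7 kcal/mol, is higher than that for the dimethylcarbamoyl member, 15.4 kcal/mol. The blind forecast of 2.5 kcal/mol for the gap by which the methoxycarbonyl member would lie below the other, both barriers taken in electronic energy above the separated molecules at ωB97M-V/def2-TZVP//B3LYP-D3(BJ)/def2-SVP in the gas phase, came out 3.8 kcal/mol too large. In the calculation, the barrier in electronic energy above the separated molecules at ωB97M-V/def2-TZVP//B3LYP-D3(BJ)/def2-SVP in the gas phase of the methoxycarbonyl member lies 1.3 kcal/mol above that of the dimethylcarbamoyl member.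

The next question concerns the transition states themselves, where the reacting atoms form a ring of six atoms in the exo shape, with the carbonyl group on C3 s-cis to the C3-C4 double bond. By bond order is meant the Wiberg bond order in the IAO basis, by charge the IAO charge, at B3LYP-D3(BJ)/def2-SVP. The group stands on C3. The bond to ask about is therefore C1-C3, set beside C5-C4. Taking the amide member, at the transition state of the dimethylcarbamoyl member, C1-C3 is less advanced than C5-C4. Turning to the ester member, at the transition state of the methoxycarbonyl member, C5-C4 is further along than C1-C3. As for the position of the saddle point along the path, the transition state is early in both members. Looking at the reacting atoms and forming bonds across the pair, the two members are about the same in the mean share of their change in bond order that the two forming bonds have made, the charge on C1, the charge on C5, the charge on C3, the charge on C4 and the synchronicity, all at the transition state.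

Where does the step end? For the two products, the reaction energy in electronic energy between the separate, relaxed molecules of the two sides at ωB97M-V/def2-TZVP//B3LYP-D3(BJ)/def2-SVP in the gas phase for the dimethylcarbamoyl member, -49.1 kcal/mol, and that for the methoxycarbonyl member, -48.2 kcal/mol, are about the same. Last comes the level of the geometries, where the barrier in electronic energy above the separated molecules at B3LYP-D3(BJ)/def2-SVP in the gas phase for the dimethylcarbamoyl member, 8.8 kcal/mol, is lower than that for the methoxycarbonyl member, 10.0 kcal/mol.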